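`[CH3:6][OH:5].FC(F)(F)[C:9](c1ccccn1)=[O:3]`

The carbonyl carbon C9 of `FC(F)(F)[C:9](c1ccccn1)=[O:3]` bears a trifluoromethyl group and a pyridine ring, attached through the ring carbon next to the nitrogen, and its double bond runs to O3. In the alcohol `[CH3:6][OH:5]`, methanol, C6 carries three hydrogens, H6 among them, and O5 carries H5. The step as drawn is `[CH3:6][OH:5].FC(F)(F)[C:9](c1ccccn1)=[O:3]>>[CH2:6]=[O:5].FC(F)(F)[C@H:9](c1ccccn1)[OH:3]`. The step drawn here, read from left to right, is an uncatalysed transfer of two hydrogens from an alcohol to a carbonyl group. The two hydrogens leave the bonded pair C6 and O5 and arrive on the bonded pair C9 and O3. At carbon, H6-C6 breaks and H6-C9 forms. At oxygen, O5-H5 breaks and H5-O3 forms. C6-O5 rises to a double bond, and C9-O3 drops to a single bond. The products are formaldehyde, `[CH2:6]=[O:5]`, and the secondary alcohol `FC(F)(F)[C@H:9](c1ccccn1)[OH:3]`, in which C9 now bears the former H6 and is a stereocentre, drawn as one enantiomer, and O3 bears the former H5 as a hydroxyl group. One level throughout, B3LYP-D3(BJ)/def2-SVP, gas phase, geometries and harmonic frequencies included; in this class two molecules meet at the saddle point; each barrier is taken from the separated molecules. Vibrations keep half a quantum each even at absolute zero: the zero-point energy; its change on the way to the saddle point goes into the barrier. -2.9 kcal/mol: that is the correction of this step, whose barrier is 19.7 kcal/mol in electronic energy and 16.8 kcal/mol with zero-point energy. -2.4 kcal/mol is the median correction over 131 of the class's steps, and -2.9 kcal/mol to -2.0 kcal/mol holds four in five of them; the step told here lies at the lower end of that range. On a further step of the class take 2.4 kcal/mol off the electronic barrier and keep a margin of 0.5 kcal/mol: that held in at least four of five counted steps. 19.7 kcal/mol less 2.4 kcal/mol leaves 17.3 kcal/mol; computed: 16.8 kcal/mol; the gap, 0.5 kcal/mol, lies inside the margin. On the same geometries the more reliable ωB97M-V/def2-TZVP gives this step an electronic barrier of 28.5 kcal/mol.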